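How far does the barrier of `C[CH2:6][CH:4]=O.NC(N)[NH2:7]>>NC(N)[NH:7][CH:4]=O.C[CH3:6]` move between two kinds of calculation on the same geometries, and what do I allow for on a next step of its kind?

Let us start with the bonds: H7-C6 and N7-C4 have to be made, and N7-H7 and C6-C4 have to be broken. The steps of one class all share one pattern of changing bonds between the same elements; in this step a carbon-hydrogen bond forms, a carbon-nitrogen bond forms, a carbon-carbon bond breaks and a hydrogen-nitrogen bond breaks; the members are steps that start from two molecules, taken from a public data set and computed anew. The sorting looks at the changing bonds and at which of them share an atom, at nothing beyond in the molecules; the members hold up to 10 non-hydrogen atoms.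

Take the two molecules in turn. The aldehyde `C[CH2:6][CH:4]=O` is propanal, a three-carbon chain ending in a carbonyl group. Its carbonyl carbon C4 bears a double-bonded oxygen and one hydrogen, and its remaining bond runs to C6, a methylene carbon that carries the methyl group at the end of the chain. The partner `NC(N)[NH2:7]` is triaminomethane, one central carbon with three amino groups and one hydrogen on it. N7 is the nitrogen of one of those amino groups, and it carries H7 and a second hydrogen. At the saddle point the reacting atoms H7, C6, C4 and N7 form a ring of four atoms. In the product `NC(N)[NH:7][CH:4]=O` the new bond N7-C4 puts a formyl group on N7, which now bears one hydrogen. In the product `C[CH3:6]`, ethane, C6 now bears the former H7 as its third hydrogen.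

Counted from the separated molecules: electronic energies, gas phase, geometries from B3LYP-D3(BJ)/def2-SVP throughout. 63.2 kcal/mol at B3LYP/def2-SVP, 56.9 kcal/mol at B3LYP-D3(BJ)/def2-SVP: this step's barrier moves by -6.3 kcal/mol between the two. Its class, 90 steps computed alike, has a median of -6.2 kcal/mol for that change, with eight of ten from -7.7 kcal/mol to -4.5 kcal/mol: this step lies inside that span. With the median of the class added, the barrier at B3LYP/def2-SVP met the one at B3LYP-D3(BJ)/def2-SVP within 1.7 kcal/mol in eight of ten or more of the counted steps; the same sum and allowance serve for a next step computed alike. This step's own barriers, 63.2 kcal/mol at B3LYP/def2-SVP and 56.9 kcal/mol at B3LYP-D3(BJ)/def2-SVP, differ by 6.3 kcal/mol; with the median added the sum reads 57.0 kcal/mol and misses by 0.1 kcal/mol: within the allowance. This step belongs to the 90 steps counted.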